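`C/[CH:3]=[CH:9]/[CH:7]=[CH:4]/C.C[CH:5]=[S:1]`

The question is how high the barrier of this step is, and how far that number differs from level to level while the optimised structures stay the same.

A methyl group sits on each of C3 and C4, the two ends of the diene, and a third sits on C5, the carbon of the thiocarbonyl group, next to S1, which carries no group of its own. The step as drawn is `C/[CH:3]=[CH:9]/[CH:7]=[CH:4]/C.C[CH:5]=[S:1]>>C[C@@H:3]1[CH:9]=[CH:7][C@H:4](C)[S:1][C@@H:5]1C`. The step drawn here, read from left to right, is a hetero-Diels-Alder reaction of a diene with a thiocarbonyl compound. Two new bonds form, C3-C5 and C4-S1, and they close a six-membered ring of C3, C9, C7, C4, S1 and C5 in the product. C5-S1 drops to a single bond. C3-C9 and C7-C4 drop to single bonds, and C9-C7 rises to a double bond.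

The saddle point of this step has endo shape, and its reacting atoms form a ring of six atoms. The saddle point and the minima on both sides were optimised at B3LYP-D3(BJ)/def2-SVP in the gas phase, and every other level is a single point on those structures. What barrier do these structures carry at their own level? What does the dispersion term contribute? What do another basis set and other functionals give on the same structures, and what becomes of the reaction energy?

The level is B3LYP-D3(BJ)/def2-SVP in the gas phase, the energies are given in electronic energy and a barrier is counted from the separated molecules, unless something else is named. The calculation has a barrier of 3.8 kcal/mol in electronic energy above the separated molecules at B3LYP-D3(BJ)/def2-SVP in the gas phase for the step. Beside that barrier stands a -37.0 kcal/mol reaction energy in electronic energy between the separate, relaxed molecules of the two sides at B3LYP-D3(BJ)/def2-SVP in the gas phase.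

Now the dispersion term. The first single point has a barrier of 14.7 kcal/mol in electronic energy above the separated molecules at B3LYP/def2-SVP//B3LYP-D3(BJ)/def2-SVP in the gas phase. The step as a whole comes to a -26.6 kcal/mol reaction energy in electronic energy between the separate, relaxed molecules of the two sides at B3LYP/def2-SVP//B3LYP-D3(BJ)/def2-SVP in the gas phase. At B3LYP-D3(BJ)/def2-SVP, in electronic energy, the D3(BJ) dispersion term lowers the barrier, counted from the separated molecules, by 10.9 kcal/mol.

The next single point keeps the dispersion term and changes the basis set. It has a barrier of 3.5 kcal/mol in electronic energy above the separated molecules at B3LYP-D3(BJ)/6-31G(d)//B3LYP-D3(BJ)/def2-SVP in the gas phase. Beside it stands a -36.2 kcal/mol reaction energy in electronic energy between the separate, relaxed molecules of the two sides at B3LYP-D3(BJ)/6-31G(d)//B3LYP-D3(BJ)/def2-SVP in the gas phase. With B3LYP-D3(BJ)/def2-SVP as the reference, B3LYP-D3(BJ)/6-31G(d)//B3LYP-D3(BJ)/def2-SVP moves the barrier, counted from the separated molecules, by no more than 0.3 kcal/mol, in electronic energy in the gas phase: the two values count as about the same.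

Two single points remain, and each changes functional and basis set at once. The first of them has a barrier of 8.5 kcal/mol in electronic energy above the separated molecules at M06-2X/def2-TZVP//B3LYP-D3(BJ)/def2-SVP in the gas phase. The step as a whole comes to a -38.5 kcal/mol reaction energy in electronic energy between the separate, relaxed molecules of the two sides at M06-2X/def2-TZVP//B3LYP-D3(BJ)/def2-SVP in the gas phase. With B3LYP-D3(BJ)/def2-SVP as the reference, M06-2X/def2-TZVP//B3LYP-D3(BJ)/def2-SVP gives a barrier, counted from the separated molecules, that is 4.7 kcal/mol higher, in electronic energy in the gas phase.

The last single point on these structures has a barrier of 9.6 kcal/mol in electronic energy above the separated molecules at ωB97X-D/6-311+G(d,p)//B3LYP-D3(BJ)/def2-SVP in the gas phase. Beside it stands a -39.0 kcal/mol reaction energy in electronic energy between the separate, relaxed molecules of the two sides at ωB97X-D/6-311+G(d,p)//B3LYP-D3(BJ)/def2-SVP in the gas phase. With B3LYP-D3(BJ)/def2-SVP as the reference, ωB97X-D/6-311+G(d,p)//B3LYP-D3(BJ)/def2-SVP gives a barrier, counted from the separated molecules, that is 5.8 kcal/mol higher, in electronic energy in the gas phase.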